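`C[C:2]#[N+:9][N-:6]/[CH:3]=[C:1](/C1OCCO1)[CH3:5]`

Read from the left, the reactant has a methyl group on C2, the carbon of the nitrile imine, and its chain runs through N9 and N6 to C3, which is double-bonded to C1: `C[C:2]#[N+:9][N-:6]/[CH:3]=[C:1](/C1OCCO1)[CH3:5]>>C/[CH:2]=[N:9]/[N:6]=[CH:3]\[C:1](C1OCCO1)=[CH2:5]`. C1 bears two groups, the methyl carbon C5 and a ring. That ring holds five atoms, two of them oxygen. As drawn, from left to right, this step is a [1,6] shift of hydrogen from a methyl group, cis to the dipole on the far carbon of the vinyl group, to the nitrile carbon of an N-vinyl nitrile imine, giving an azine. This shift is one of two rival steps of this nitrile imine, and this calculation does not show it to beat the other, ring closure to a 4H-pyrazole.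

The drawn structures name the bonds at stake. H5 is bonded to C5 in the reactant and to C2 in the product, so H5-C2 forms and H5-C5 breaks. In the product, C5-C1 and C3-N6 are drawn double, C1-C3 single and N9-C2 double. Several questions are open at this point. How far from each carbon does H5 stand at the saddle point? How far has each bond changed there, and what has happened along the chain? Does the charge on the moving hydrogen differ from its starting value? And how high is the climb?

The optimised saddle point has lengths of 1.36 Å for H5-C2 and 1.35 Å for H5-C5 at the transition state. The ends of the path give the scale, with H5-C5 at 1.10 Å at the reactant end of the path and H5-C2 at 1.10 Å at the product end of the path. To follow the changes in bonding, note that bond orders are Wiberg bond orders in the IAO basis and charges are IAO charges, at B3LYP-D3(BJ)/def2-SVP. The two bonds to H5 show a bond order of 0.44 for H5-C2 at the transition state and a bond order of 0.48 for H5-C5. H5-C2 has made 47% of its change in bond order, and H5-C5 has made 49% of its change in bond order. H5-C5 and H5-C2 are about equally far along at the transition state, with a synchronicity of 0.98 at the transition state. Along the chain, the same structure has a bond order of 1.28 for C5-C1 at the transition state and a bond order of 1.35 for C3-N6. The remaining two chain bonds show a bond order of 1.47 for C1-C3 and a bond order of 1.97 for N9-C2. The moving hydrogen carries a charge of 0.14 e on H5 at the reactant end of the path and a charge of 0.12 e on H5 at the transition state. This is a central transition state, and the path runs in one stage.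

That leaves the energies of the step. Here the level is ωB97M-V/def2-TZVP//B3LYP-D3(BJ)/def2-SVP in the gas phase, energies are told in electronic energy with zero-point energy and a barrier is measured from the reactant at its lowest located minimum, save where something else is named. The calculation gives a 23.7 kcal/mol barrier at ωB97M-V/def2-TZVP//B3LYP-D3(BJ)/def2-SVP in the gas phase, in electronic energy with zero-point energy, above the reactant at its lowest located minimum. The path ends with a reaction energy of -22.7 kcal/mol at ωB97M-V/def2-TZVP//B3LYP-D3(BJ)/def2-SVP in the gas phase, in electronic energy with zero-point energy, between the reactant and the product, each at its lowest located minimum.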